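`FC(F)[C:2]1=[CH:1][C:9](=[O:3])[C:8](=[O:5])[O:10]1>>FC(F)[C:2]([CH:1]=[C:9]=[O:3])=[O:10].[C-:8]#[O+:5]`

`CC(C)C[C:2]1=[CH:1][C:9](=[O:3])[C:8](=[O:5])[O:10]1>>CC(C)C[C:2]([CH:1]=[C:9]=[O:3])=[O:10].[C-:8]#[O+:5]`

Taken from left to right as drawn, each of the two reactions is a loss of carbon monoxide from a furan-2,3-dione to an alpha-oxoketene.

Same in the difluoromethyl member and the isobutyl member: one molecule on the left-hand side, built on a five-membered ring of one oxygen and four carbons. Going round the ring: C2, C1, C9, C8, O10, and back to C2, with O3 on C9 and O5 on C8. The right-hand side of each has two molecules: the open-chain alpha-oxoketene, which carries C2, C1, C9, O10 and O3, and carbon monoxide, made of C8 and O5. Two bonds break: O10-C8 and C8-C9. No new pair of atoms is joined on the right-hand side. The new bonds there are multiple bonds between atoms already joined: O10-C2 rises to a double bond, which makes C2 a ketone carbon, and C9-C1 rises to a double bond. C1-C2 drops to a single bond. C8-O5, double on the left-hand side, is triple in carbon monoxide. The one group that is changed sits on C2: difluoromethyl in the difluoromethyl member, isobutyl in the isobutyl member. On both sides of each reaction, that group stands directly on C2, an atom whose bonds change.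

Structures are not part of the comparison: reactants and products are those optimised at B3LYP-D3(BJ)/def2-SVP for both levels; a reaction energy is, for both members, the difference between the separate, relaxed molecules of the two sides, left-hand side subtracted from right-hand side; two reaction energies within 1.0 kcal/mol of each other are too close to call; otherwise the more negative one is named as the lower; neither the kind of energy nor the medium changes: each number is an electronic reaction energy in the gas phase. Taken at M06-2X/def2-TZVP, the reaction energy is 10.0 kcal/mol in the difluoromethyl member's case and 14.5 kcal/mol in the isobutyl member's: the difluoromethyl member is lower in reaction energy by 4.5 kcal/mol. At ωB97M-V/def2-TZVP the difluoromethyl member shows a reaction energy of 9.9 kcal/mol, the isobutyl member one of 14.3 kcal/mol; the difluoromethyl member's reaction energy is the lower of the two, by 4.4 kcal/mol. Run the isobutyl member's reaction forwards and the difluoromethyl member's backwards, on paper: the energy of that exchange is the isobutyl member's reaction energy less the difluoromethyl member's. The shifts from M06-2X/def2-TZVP to ωB97M-V/def2-TZVP are -0.1 kcal/mol (the difluoromethyl member) and -0.2 kcal/mol (the isobutyl member); the difference was +4.5 kcal/mol and becomes +4.4 kcal/mol: a change of 0.1 kcal/mol. From 284 reactions of this class 391 pairs were formed and counted: a pair's difference changes by a median of 0.2 kcal/mol, against 0.7 kcal/mol for a reaction energy alone, both as sizes; in eight pairs out of ten the change is 0.8 kcal/mol or less; ranking is possible at M06-2X/def2-TZVP for 229 pairs: at ωB97M-V/def2-TZVP the ranking comes out the same in 212, opposite in none, too close to call in 17; this pair is one of the pairs counted for the class. In the case of one more pair from this class, the difference at M06-2X/def2-TZVP serves as the estimate at ωB97M-V/def2-TZVP, to within 0.8 kcal/mol eight times out of ten; the lower member stays the lower in 212 of 229 pairs that can be ranked; one reaction energy alone shifts by 0.7 kcal/mol in the median, at least double the 0.2 kcal/mol of a difference; whether either level is right in itself, these counts do not say. This pair's own difference changes by 0.1 kcal/mol between the two settings, within the rule's 0.8 kcal/mol; the ranking is the same both times: the difluoromethyl member lies lower at M06-2X/def2-TZVP and at ωB97M-V/def2-TZVP.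

How often such an estimate holds was counted on some computed cases of the class; for further cases it may hold less often.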